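Question: for `C/[C:6]([OH:9])=[C:8](\O)[C:7](N)=O>>C[C:6]#[C:8]O.N[C:7](=O)[OH:9]`, what would a reader of the structures alone say about the saddle point and the barrier, and what does the calculation say?

The forecaster thought at once of a four-centre fragmentation. To the forecaster the reactant was a conjugated enediol carrying an amide, and the forecaster judged that the products would give up that conjugation. The forecaster held that an ynol should be a poorer arrangement than the enol it replaces. From this it reasoned that the products should lie above the reactant, and it expected a late transition state with a product-like look.

The drawn structures give the frame. The reactant is `C/[C:6]([OH:9])=[C:8](\O)[C:7](N)=O`, and the products are `C[C:6]#[C:8]O` and `N[C:7](=O)[OH:9]`. C7-O9 forms, C8-C7 breaks and C6-O9 breaks. The reacting atoms C6, C8, C7 and O9 make a ring of four atoms at the saddle point.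

On the barrier, the forecaster argued that a ring this small should be an awkward and electronically disfavoured arrangement for moving an oxygen across a carbon-carbon double bond. The forecaster thought that the amide nitrogen and the hydroxyl group on C8 would help somewhat, but it expected that help to count for little. The forecaster concluded that the barrier should be high and should stand above the energy of reaction.

On the geometry, the forecaster expected the bond from O9 to C6 to be greatly stretched at the saddle point. The forecaster pictured the new bond from O9 to C7 as still rather long there.

Now the calculated geometry. The four-membered ring at the saddle point has C7-O9 at 1.56 Å and C8-C7 at 1.68 Å and C6-O9 at 2.13 Å at the transition state. For what comes next, the charges are IAO charges and the bond orders are of Wiberg's kind, in the IAO basis, at B3LYP-D3(BJ)/def2-SVP on the data set's geometries. The two bonds to O9 show a bond order of 0.69 for C7-O9 at the transition state and a bond order of 0.25 for C6-O9. The carbon-carbon bond to the amide group keeps a bond order of 0.64 for C8-C7. On how far each has come: C7-O9 has made 65% of its change in bond order, and C6-O9 has made 76% of its change in bond order. For the third bond, C8-C7 has made 36% of its change in bond order. Over the whole set, the three forming and breaking bonds have made 59% of their change in bond order on average. Within the ring the calculation finds C7 with a charge of 0.52 e and O9 with a charge of -0.57 e.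

The question of height comes next, and a convention is needed: what follows is electronic energy at B3LYP-D3/TZVP in the gas phase wherever nothing else is named, with each barrier counted from the reactant as the data set optimised it on its own. The energies are the RGD1 data set's own, at B3LYP-D3/TZVP; the set assigned the saddle point to this reaction with a trained classifier and reports no path followed from it at a DFT level; bond orders and charges are ours, at B3LYP-D3(BJ)/def2-SVP on the data set's geometries. For the forward direction the calculation gives a 95.5 kcal/mol barrier in electronic energy at B3LYP-D3/TZVP in the gas phase (above the reactant as the data set optimised it on its own). For the balance of the two sides it gives a reaction energy of 52.0 kcal/mol in electronic energy at B3LYP-D3/TZVP in the gas phase (between the molecules of the two sides, each as the data set optimised it on its own). For the way back it gives a reverse barrier of 43.5 kcal/mol in electronic energy at B3LYP-D3/TZVP in the gas phase (above the separate products, each as the data set optimised it on its own).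

The verdicts can now be taken item by item. On the height: the blind forecast of 58.0 kcal/mol for the barrier in electronic energy at B3LYP-D3/TZVP in the gas phase (above the reactant as the data set optimised it on its own) came out 37.5 kcal/mol too low. On the character of the saddle point: the blind forecast that the transition state would be late does not hold: the transition state is central. On the forming bond: the blind forecast of 1.85 Å for C7-O9 at the transition state came out 0.29 Å too long. On the breaking bond to oxygen: the forecast of 2.00 Å for C6-O9 came out 0.13 Å too short, which counts as a hit.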